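How high is the barrier when the dimethylaminomethyl radical adds to this substrate, and how long is the forming bond at the saddle point?

Let us begin with what the forecaster had in front of it. It could see the structures, the bonds that change, the level, the medium and what was asked, but it saw no number from the calculation. The step as drawn is `[CH2:5]=[C:9]([C@H](/C=C(\C)CCC=C(C)C)O)C(=O)OC.[CH2:3][N:8](C)C>>C(C)(C)=CCC/C(=C/[C@@H]([C:9](C(=O)OC)[CH2:5][CH2:3][N:8](C)C)O)C`.

The drawing shows an attack of a carbon radical at the methylene end of an alkene that bears a carbonyl group.

Look at the drawing with me. In the substrate, C5 is a methylene carbon double-bonded to C9, and C9 carries the ester group and the carbon with the hydroxyl group. In the radical, C3 is bonded to N8, which bears two methyl groups. C5-C3 forms, and C5-C9 becomes single.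

Now for the forecaster's reasoning. The forecaster reasoned that the radical was strongly nucleophilic because the nitrogen lone pair donated into the singly occupied orbital on C3. It judged the alkene to be an electron-poor acceptor with C5 open to attack. The forecaster expected a clearly exothermic step, with partial charge transfer to the alkene at the saddle point. It then thought about the two partners lying bound to each other in the gas phase, by dispersion and probably by a weak contact from the hydroxyl group to N8. It expected part of that binding to be given up at the transition state, and it expected a further cost from the lone pair stabilisation lost in the radical. For the forming bond, the forecaster pictured an early transition state with C5-C3 toward the long side.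

Now we can turn to the calculation. Gas-phase electronic energy is meant, counted from the partners' complex.

The structures and energies are those of a neural network potential named OrbMol v2.

You asked about the height first, and this addition has a barrier that comes to 4.7 kcal/mol. The blind guess of 5.0 kcal/mol for the barrier ended up 0.3 kcal/mol too high. The step as a whole has a reaction energy that comes to -20.1 kcal/mol between the minima at either end. A single conformer and arrangement of the partners was followed, and a lower one is not ruled out.

Next come the geometries. For the alkene bond, the optimised structures have a C5-C9 separation of 1.33 Å at the path's start, C5-C9 at 1.35 Å at the transition state and C5-C9 at 1.49 Å at the path's product end. For the bond between the radical carbon and nitrogen, they have N8-C3 measuring 1.37 Å in the path's first minimum, N8-C3 at 1.37 Å in the transition structure and N8-C3 at 1.44 Å at the product end of the path. The new bond shows C5-C3 at 1.55 Å at the path's end. The length you asked about is C5-C3 at 2.40 Å at the transition state. The forecast of 2.37 Å for C5-C3 turned out 0.03 Å too short. The potential mimics ωB97M-V in def2-TZVPD.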